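Start with what you can read off the drawing, `C[C:2](C)=[N:4][C@@H:6](O)[NH:8]C>>C[C:2](C)(/[N:4]=[CH:6]/O)[NH:8]C`: two methyl groups sit on C2, a hydroxyl group and a hydrogen sit on C6, and a methyl group and a hydrogen sit on N8.

In this step a carbon-nitrogen bond forms, a carbon-nitrogen bond breaks, a carbon-nitrogen single bond becomes a double bond and a carbon-nitrogen double bond becomes a single bond; the steps of its class, steps that start from one molecule, taken from a public data set and computed anew, all share this pattern of bonds between the same elements. Membership goes by the changing bonds and by which of them share an atom, not by what else the molecule bears; the largest member has 10 non-hydrogen atoms.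

What is the reactant, then? It is an imine: C2 is doubly bound to N4, and N4 carries C6 as its other neighbour. C6 is a stereocentre, with N4, N8, the hydroxyl oxygen and a hydrogen as its four different neighbours, and N8 is an amine nitrogen joined to C6. Which atoms do the work? You need to keep your eye on four of them. The new bond N8-C2 forms at the imine carbon, and C6-N8 breaks in the same step. C2-N4 drops to a single bond, and C6-N4 rises to a double bond. At the saddle point C2, N4, C6 and N8 form a ring of four atoms. And what is new in the product? C2 now bears N8 and N4 beside its two methyl groups. C6 now has three neighbours, N4, its hydroxyl oxygen and its hydrogen, and is no stereocentre.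

Gas phase, electronic energies, barriers from the minimum at the reactant end of the path; the geometries come from B3LYP-D3(BJ)/def2-SVP. This step's barrier reads 50.1 kcal/mol at M06-2X/def2-TZVP and 49.1 kcal/mol at ωB97M-V/def2-TZVP, a move by -1.0 kcal/mol. In its class, 116 steps computed alike, the same change comes to -1.6 kcal/mol in the median and to between -2.4 kcal/mol and -0.6 kcal/mol in eight of ten: this step lies inside that span. What carries over to a next step computed alike is the barrier at M06-2X/def2-TZVP plus the class's median, with an allowance of 1.0 kcal/mol, as an estimate of the barrier at ωB97M-V/def2-TZVP: it held in eight of ten or more of these steps. This step's own barriers, 50.1 kcal/mol at M06-2X/def2-TZVP and 49.1 kcal/mol at ωB97M-V/def2-TZVP, differ by 1.0 kcal/mol; the sum with the median, 48.5 kcal/mol, is 0.6 kcal/mol off, within the allowance. This step belongs to the 116 steps counted.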